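What sits on the reacting atoms? In `O=[N+]([O-])c1cccc([S@@:3]([CH2:1][CH:7]=[CH2:5])=[O:4])c1>>O=[N+]([O-])c1cccc([S:3][O:4][CH2:5][CH:7]=[CH2:1])c1`, the sulfur S3 carries the oxygen O4, a benzene ring with a nitro group meta to sulfur, and an allyl chain attached through C1. C1 is a methylene group, C7 is the CH of the chain, and C5 is the terminal methylene, joined to C7 by a double bond. On the right of the arrow, O4 stands between S3 and C5.

What kind of step is this? The step drawn here, read from left to right, is a [2,3]-sigmatropic rearrangement of an allylic sulfoxide or selenoxide (the Mislow-Evans type).

Which bonds change? C5-O4 forms and C1-S3 breaks. C5-C7 drops to a single bond and C7-C1 rises to a double bond. S3-O4 drops to a single bond. At the transition state the reacting atoms form a ring of five atoms.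

How high should the climb be? The forecaster pictured the step as concerted. The forecaster reasoned that the breaking and forming bonds would both be only partly developed at the saddle point. It reasoned that the allyl fragment would keep its conjugation throughout. The forecaster judged the breaking bond to be moderately strong. It expected the electron-poor aryl ring to ease the step slightly.

Which side should lie lower? The forecaster argued that the sulfoxide side should be favoured. It reasoned that the strong, polarized sulfur-oxygen bond of the sulfoxide would be worth more than the single sulfur-oxygen bond of the product plus the gain from trading a carbon-sulfur bond for a carbon-oxygen bond. It expected the product to lie uphill, with the aryl ring trimming that penalty somewhat.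

What does the calculation say about the climb? The level is ωB97M-V/def2-TZVP//B3LYP-D3(BJ)/def2-SVP in the gas phase and the energies are given in electronic energy, unless something else is named; a barrier is counted from the reactant at its lowest located minimum. The calculation finds a barrier of 23.5 kcal/mol in electronic energy above the reactant at its lowest located minimum at ωB97M-V/def2-TZVP//B3LYP-D3(BJ)/def2-SVP in the gas phase. The blind forecast of 23.0 kcal/mol for the barrier in electronic energy above the reactant at its lowest located minimum at ωB97M-V/def2-TZVP//B3LYP-D3(BJ)/def2-SVP in the gas phase came out 0.5 kcal/mol too low, which counts as a hit.

From where is that climb counted? One molecule stands on each side of the arrow. Taken from the end of the path itself, the count comes to a barrier of 23.5 kcal/mol in electronic energy above the minimum at the reactant end of the path at ωB97M-V/def2-TZVP//B3LYP-D3(BJ)/def2-SVP in the gas phase.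

How far does the choice of method move the figure? On the geometries optimised at B3LYP-D3(BJ)/def2-SVP, the saddle point's and those of the minima on both sides, the barrier in electronic energy above the reactant at its lowest located minimum in the gas phase comes to 11.2 kcal/mol at B3LYP-D3(BJ)/def2-SVP, 13.1 kcal/mol at B3LYP/6-31G(d), 17.1 kcal/mol at B3LYP-D3(BJ)/def2-TZVP, 22.6 kcal/mol at M06-2X/def2-TZVP and 23.5 kcal/mol at ωB97M-V/def2-TZVP. Step by step, in electronic energy in the gas phase, the change from B3LYP-D3(BJ)/def2-SVP to B3LYP/6-31G(d)//B3LYP-D3(BJ)/def2-SVP raises the barrier, counted from the reactant at its lowest located minimum, by 1.9 kcal/mol. Next, in electronic energy in the gas phase, the change from B3LYP-D3(BJ)/def2-SVP to B3LYP-D3(BJ)/def2-TZVP//B3LYP-D3(BJ)/def2-SVP raises the barrier, counted from the reactant at its lowest located minimum, by 5.9 kcal/mol. Then, in electronic energy in the gas phase, the change from B3LYP-D3(BJ)/def2-SVP to M06-2X/def2-TZVP//B3LYP-D3(BJ)/def2-SVP raises the barrier, counted from the reactant at its lowest located minimum, by 11.4 kcal/mol.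

Does a surrounding continuum move the barrier? In the first of four treatments, going from the gas phase to a conductor-like polarizable continuum model of acetonitrile at B3LYP-D3(BJ)/def2-SVP, in electronic energy, raises the barrier, counted from the reactant at its lowest located minimum, by 2.5 kcal/mol. In the second, going from the gas phase to the SMD (solvation model based on density) continuum model of acetonitrile at B3LYP-D3(BJ)/def2-SVP, in electronic energy, raises the barrier, counted from the reactant at its lowest located minimum, by 1.7 kcal/mol. In the third, going from the gas phase to a conductor-like polarizable continuum model of toluene at B3LYP-D3(BJ)/def2-SVP, in electronic energy, raises the barrier, counted from the reactant at its lowest located minimum, by 1.3 kcal/mol. In the fourth, going from the gas phase to the SMD (solvation model based on density) continuum model of toluene at B3LYP-D3(BJ)/def2-SVP, in electronic energy, moves the barrier, counted from the reactant at its lowest located minimum, by 0.6 kcal/mol, which counts as about the same.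

Where does the step lead? The path has a reaction energy of -0.3 kcal/mol in electronic energy between the minima at the two ends of the path at ωB97M-V/def2-TZVP//B3LYP-D3(BJ)/def2-SVP in the gas phase. The two sides show a reaction energy of -0.3 kcal/mol in electronic energy between the separate, relaxed molecules of the two sides at ωB97M-V/def2-TZVP//B3LYP-D3(BJ)/def2-SVP in the gas phase. The geometries' own method has a reaction energy of -10.2 kcal/mol in electronic energy between the minima at the two ends of the path at B3LYP-D3(BJ)/def2-SVP in the gas phase. The blind forecast of 5.0 kcal/mol for the reaction energy in electronic energy between the separate, relaxed molecules of the two sides at ωB97M-V/def2-TZVP//B3LYP-D3(BJ)/def2-SVP in the gas phase came out 5.3 kcal/mol too high. In solution an allylic sulfoxide is as a rule more stable than its sulfenate, so that rearrangement usually runs slightly uphill.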